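`CC(=O)[C:2]#[N+:7][S-:5].CC/[CH:8]=[N:4]/C`

Two bonds have to be made, C2-C8 and S5-N4, and none is broken outright as drawn in `CC(=O)[C:2]#[N+:7][S-:5].CC/[CH:8]=[N:4]/C>>CC[C@@H:8]1[C:2](C(C)=O)=[N:7][S:5][N:4]1C`. C8-N4 drops to a single bond. The step drawn here, read from left to right, is a 1,3-dipolar cycloaddition of a nitrile sulfide to an imine. This way round is one of two ways in which these two partners could add; calculation alone does not settle which way such partners take in an experiment.

Read the left side atom by atom. In `CC(=O)[C:2]#[N+:7][S-:5]`, C2 is bonded to the acetyl group and to N7, and N7 is bonded to S5. C2 and N7 share a triple bond, N7 bears the formal positive charge and S5 the formal negative one. S5 is bonded to N7 alone. In `CC/[CH:8]=[N:4]/C`, the carbon C8 carries an ethyl group and one hydrogen, N4 carries a methyl group, and C8 and N4 share a double bond. Each partner thus offers two ends: C2 and S5 on one side, C8 and N4 on the other. The drawing pairs C2 with C8 and S5 with N4.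

On the right, `CC[C@@H:8]1[C:2](C(C)=O)=[N:7][S:5][N:4]1C` holds a five-membered ring. Going round it one meets C8, C2, N7, S5 and N4. C2-N7 is drawn double here, where it was drawn triple on the left. The formal charges on N7 and S5 are gone from the drawing. C2 keeps the acetyl group, C8 keeps the ethyl group, and N4 keeps the methyl group.

The path needs a common footing. The setting, unless another is named: electronic energy, B3LYP-D3(BJ)/def2-SVP, the gas phase, with a barrier measured from the complex of the two partners. By bond order is meant the Wiberg bond order in the IAO basis, by charge the IAO charge. Along the path the bonds change in one stage.

How far apart are C2 and C8, and S5 and N4, near the beginning of the stretch in which these bonds change? 1% into the stretch of the path in which the bonds change, the electronic energy at B3LYP-D3(BJ)/def2-SVP in the gas phase stands at 6.7 kcal/mol above the complex of the two partners; C2-C8 is 2.52 Å long (bond order 0.06), S5-N4 is 3.01 Å long (0.04).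

How high is the top of the path? The calculation finds a 13.0 kcal/mol barrier at B3LYP-D3(BJ)/def2-SVP in the gas phase, in electronic energy, above the complex of the two partners. Beside it stands a 16.2 kcal/mol barrier at ωB97M-V/def2-TZVP//B3LYP-D3(BJ)/def2-SVP in the gas phase, in electronic energy, above the complex of the two partners.

Where on the path does the transition state lie? The transition state is reached at 35% of the stretch of the path in which the bonds change.

How much of their change in bond order have the two forming bonds made at that point? The two forming bonds have made 31% of their change in bond order at the transition state, on average: by that measure (under 40% early, over 60% late) it is early; where it lies on the way, in per cent of the stretch, is another measure.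

What do C2-C8 and S5-N4 look like beyond the transition state? 75% into the stretch of the path in which the bonds change, the electronic energy at B3LYP-D3(BJ)/def2-SVP in the gas phase stands at 5.6 kcal/mol below the complex of the two partners; C2-C8 is 1.58 Å long (bond order 0.90), S5-N4 is 2.34 Å long (0.70). The point at 75% of that stretch is not the path's end: its energy stands 23.3 kcal/mol above the minimum at the product end of the path. Over the whole step the calculation gives a reaction energy of -28.9 kcal/mol at B3LYP-D3(BJ)/def2-SVP in the gas phase, in electronic energy, between the minima at the two ends of the path. On the same geometries the more reliable ωB97M-V/def2-TZVP gives this step a reaction energy of -41.4 kcal/mol.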